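For the step `[C@@H]1(/C(=C/[C:3](=[CH:2]\C2CC(=O)NC(C2)=O)[O:1][CH2:5][CH:6]=[CH2:7])O[C@](CO)(C1)C)C>>C([C@@]1(C[C@H](/C(=C/[C:3](=[O:1])[C@@H:2]([CH2:7][CH:6]=[CH2:5])C2CC(=O)NC(C2)=O)O1)C)C)O`, how high is the barrier and how long are C7-C2 and C5-O1 at the transition state?

The forecaster could see the structures and the bonds that change, with C7-C2 forming and C5-O1 breaking; it could see no number of the calculation. The reaction is the Claisen rearrangement of an allyl enol ether. In the reactant O1 links C3 to the allyl unit of C5, C6 and C7, and C6 and C7 share a double bond. C3 and C2 share a double bond as well, and C2 carries the imide ring. In the product O1 and C3 form a carbonyl group, C7 is bonded to C2, and C5 and C6 share the double bond.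

The forecaster reasoned from the barrier of the unsubstituted parent. It reasoned that the ring oxygen would donate through the exocyclic double bond on C3. That group should stabilise a polarised transition state, with enolate character on the departing oxygen and a slight positive charge on the allyl part. The forecaster expected a strongly conjugated product, and it reasoned that part of that driving force would appear in the transition state. The imide ring on C2 should hinder the approach of C7 at some cost, but the forecaster thought that cost would stay limited at an unsubstituted methylene end. The forecaster concluded that the barrier should lie under the parent's. The forecaster expected the donor group to make the transition state more dissociative than the parent's, with C5-O1 clearly stretched. It expected C7-C2 to remain long because of the ring on C2 and an early transition state.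

Now the calculation. Both energies and geometries were computed with OrbMol v2, which is a neural network potential. Counting starts at the reactant-side minimum, in gas-phase electronic energy. The step has a barrier that comes to 30.8 kcal/mol. The blind guess of 25.0 kcal/mol for the barrier lies 5.8 kcal/mol under the calculated value. The energy balance of the whole step is a reaction energy of -24.6 kcal/mol between the path's two minima. The barrier comes from a single starting conformer.

Then the bonds. Bond orders are Wiberg values, computed with GFN2-xTB. On the oxygen side the saddle point shows O1-C3 with a bond order of 1.32 at the transition state and C3-C2 with a bond order of 1.42. On the allyl side it shows C6-C5 with a bond order of 1.36 and C7-C6 with a bond order of 1.54.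

The breaking bond appears with C5-O1 with a bond order of 0.47. The optimised structures set a C5-O1 distance of 1.43 Å at the reactant end beside C5-O1 measuring 1.88 Å in the transition state. The forecast of 2.02 Å for C5-O1 is 0.14 Å longer than the calculated value.

The forming bond appears with C7-C2 with a bond order of 0.35. Its finished form has C7-C2 at 1.53 Å at the end of the path. The saddle point itself has a C7-C2 length of 2.21 Å at the saddle. The guess of 2.35 Å for C7-C2 is 0.14 Å longer than the calculated value. The potential aims to copy ωB97M-V with def2-TZVPD. The energy of the saddle point was lowered by three tenths of a kcal/mol, a correction fitted to DFT on steps of this kind.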